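Bonds to make in `COC(OC)[C:8](=[O:6])[CH:7]=[C:10]=[O:1].C1C[C:5](=[O:9])C1>>COC(OC)[C:8]1=[CH:7][C:10](=[O:1])[O:9][C:5]2(CCC2)[O:6]1`: O6-C5 and C10-O9, two new carbon-oxygen bonds. Bonds to break outright: none. Everything else on the list is a change of order, and that needs careful bookkeeping.

Atoms next. The open-chain partner is a ketene with a ketone beside it. C10 is the central ketene carbon, carrying O1 and double-bonded to C7. C7 has one hydrogen and is joined to C8, the ketone carbon, whose oxygen is O6. C8 also bears the dimethoxymethyl group. The other partner is cyclobutanone, a four-membered carbon ring with one ketone group. C5 is its carbonyl carbon and O9 its oxygen.

Now the connections. Each partner brings a carbon-oxygen double bond: O6 ends up on C5, and O9 ends up on C10. C5-O9 drops to a single bond, and O6-C8 drops to a single bond. C7-C10 drops to a single bond, and C8-C7 rises to a double bond. The carbon-carbon double bond of the chain has therefore moved along by one position. C10-O1 is drawn double on both sides; on the right it is the carbonyl of an ester, and O9 is the ester's single-bonded oxygen.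

The product has one new ring, and it is six-membered. Going round it: C8, C7, C10, O9, C5, O6, and back to C8. C5 now carries O6 and O9 and stays in the carbocycle, a spiro centre shared by the two rings. The dimethoxymethyl group stays on C8, and none of its bonds is among those that change.

Energies are electronic, at B3LYP-D3(BJ)/def2-SVP; the barrier is counted from the complex of the two partners; each number in a solvent rests on single points at the gas-phase geometries and is set against the gas phase; 0.5 kcal/mol or less counts as about the same. The calculation finds a barrier of 8.6 kcal/mol in the gas phase. With the conductor-like model, acetonitrile lowers the barrier by 0.6 kcal/mol; toluene lowers it by 0.3 kcal/mol: the second counts as about the same as in the gas phase. With SMD, acetonitrile lowers the barrier by 1.2 kcal/mol; toluene lowers it by 0.6 kcal/mol. Between the conductor-like model and SMD the barrier differs most for acetonitrile: by 0.6 kcal/mol, SMD's being the lower. By charge is meant the IAO charge. The labelled atoms are, as drawn, the ketene carbons C10 and C7 with O1, the ketone carbon C8 with O6, and the cyclobutanone carbonyl carbon C5 with O9; O6-C5 and C10-O9 form, C5-O9, O6-C8 and C7-C10 drop to single bonds, and C8-C7 rises to a double bond. At the transition state the labelled atoms bear about as much charge, signs aside, as at the reactant end of the path. Of every 100 steps computed alike whose labelled atoms bear about as much charge, signs aside, at the transition state, acetonitrile in the conductor-like model lowers the barrier in 47, leaves it about the same in 35 and raises it in 18: this step is one of the 47 with the lower barrier; in SMD acetonitrile lowers this step's barrier.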